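`C[C:8](=[O:6])[SiH2:7]c1cccc(F)c1`

Start at the reacting atoms. C8 carries a methyl group and a double bond to O6, and its remaining partner is Si7. Si7 has two hydrogens and a benzene ring on it, and that ring has a fluorine meta to the carbon bound to Si7. The step as drawn: `C[C:8](=[O:6])[SiH2:7]c1cccc(F)c1>>C[C:8][O:6][SiH2:7]c1cccc(F)c1`. As drawn, from left to right, this step is a 1,2-shift of silicon from carbon to oxygen in an acylsilane.

Left side: `C[C:8](=[O:6])[SiH2:7]c1cccc(F)c1`, an acetyl group on silicon. Right side: `C[C:8][O:6][SiH2:7]c1cccc(F)c1`. Si7-O6 forms, a new bond between two atoms that share none in the reactant. Si7-C8 breaks, leaving C8 with no silicon on it. C8-O6 drops to a single bond. O6 ends up with two single bonds, one to C8 and one to Si7. C8 has two bonds in the product, to the methyl carbon and to O6, and no hydrogen: as drawn it is a carbene carbon with the oxygen as its neighbour. Neither side carries a formal charge on any atom.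

Every barrier is taken from the reactant at its lowest located minimum; the geometries are those optimised in the gas phase, and a solvent model enters by single-point energies on them; every barrier here is an electronic energy at B3LYP-D3(BJ)/def2-SVP. In the gas phase this step's barrier is 36.5 kcal/mol; in a conductor-like polarizable continuum model of toluene it is 36.9 kcal/mol: a change of +0.4 kcal/mol. Among the steps counted for the class, 105 in all, eight of ten shifts lie from +0.1 kcal/mol to +0.9 kcal/mol, around a median of +0.5 kcal/mol; this step is one of the counted; it lies within that span. With a further step of the class in view, its barrier in the gas phase plus 0.5 kcal/mol stands for the one in the conductor-like model of toluene, in most cases within 0.4 kcal/mol, the farthest that the span runs from its median; the margin is as wide as the shift scatters in the class and says nothing of a model's accuracy; the margin of this class is larger than half of its median shift (0.4 kcal/mol against 0.5 kcal/mol): in eight of ten counted steps the barrier shifts the same way, by +0.1 kcal/mol at one end and +0.9 kcal/mol at the other. For the step at hand, 36.5 kcal/mol plus 0.5 kcal/mol gives 37.0 kcal/mol, beside 36.9 kcal/mol computed in the conductor-like model of toluene, a distance of 0.1 kcal/mol, inside the margin; without the 0.5 kcal/mol of the rule the gap is 0.4 kcal/mol.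

How often such an estimate holds was counted on some computed cases of the class; for further cases it may hold less often.

On the same geometries the more reliable ωB97M-V/def2-TZVP gives this step a gas-phase barrier of 28.6 kcal/mol.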